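Study note on one step, so I can come back to it: `O=[N+]([c:1]1[cH:2][cH:5]c2c(C(=O)[C@H](CC2)CCN2CCC(c3noc4cc(ccc43)F)CC2)c1)[O-].[CH3:4]>>C12C([C@H](CCC=2[CH:5][C@@H:2]([CH3:4])[C:1]([N+](=O)[O-])=C1)CCN1CCC(c2c3ccc(F)cc3on2)CC1)=O`.

The first thing the forecaster thought was that the ring's aromatic character would be the cost and that the new sigma bond would offset it. In kind, the step is an attack of a small carbon radical on a carbon of a six-membered aromatic ring. Reading the drawing: C1 carries the nitro group, C2 and C5 each carry a hydrogen, and C4 is the methyl carbon. C2-C4 forms. In the product as drawn, C1-C2 and C2-C5 drop to single bonds, and the unpaired electron sits on C5.

The forecaster reasoned that C2 would be about the best position on the ring. It argued that the unpaired electron would spread into conjugation with both the nitro group and the ketone. It reasoned that both groups should stabilise the adduct. The methyl radical was thought to be mildly nucleophilic, and the forecaster judged that this should help attack on an electron-poor ring. The forecaster assumed that the neighbouring nitro group would matter little to so small a radical. For the barrier, the forecaster reasoned that plain benzene would serve as the reference and that the two acceptors should take some energy off it. The forecaster expected an early transition state with the forming bond still long, and it reasoned that the activated ring would make that transition state slightly earlier than with benzene.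

Now the energies. The measure is gas-phase electronic energy, from the separated molecules. The neural network potential OrbMol v2 yielded both energies and geometries.

How high is the climb? This step has a barrier of 9.5 kcal/mol. The blind guess of 5.5 kcal/mol for the barrier ended up 4.0 kcal/mol too low. The step as a whole comes with a reaction energy of -21.4 kcal/mol, between the separate, relaxed molecules of both sides. A single initial conformer underlies the barrier.

Next, the geometry, ring bonds before the new one. The ring bond toward C5 shows C2-C5 measuring 1.38 Å at the path's start, a C2-C5 distance of 1.41 Å in the transition structure and a C2-C5 distance of 1.50 Å at the path's end. On the nitro side, the ring bond shows a C1-C2 distance of 1.39 Å at the reactant end of the path, a C1-C2 distance of 1.41 Å at the transition state and a C1-C2 distance of 1.49 Å at the product end.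

That leaves the new bond. Here the computation finds C2-C4 at 1.55 Å at the path's product end and a C2-C4 distance of 2.23 Å at the saddle. The guess of 2.33 Å for C2-C4 lay 0.10 Å too long. The potential approximates ωB97M-V/def2-TZVPD. To agree with DFT on steps of this kind, the energy of the separated reactants was raised by four tenths of a kcal/mol.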